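What happens, bond by bond, when this nitrone meets this nitrile, and what should I make of its barrier?

Start with what sits at the reacting atoms in the reaction as drawn: `C=C/[CH:6]=[N+:9](/C)[O-:4].FC(F)(F)[C:2]#[N:7]>>C=C[C@@H:6]1[N:9](C)[O:4][C:2](C(F)(F)F)=[N:7]1`

The step drawn here, read from left to right, is a 1,3-dipolar cycloaddition of a nitrone to a nitrile.

In the nitrone, C6 carries one hydrogen and a vinyl group, and a double bond joins it to N9. N9 carries a methyl group and a formal positive charge. It is also bonded to O4, which carries a formal negative charge. C6, N9 and O4 make up the three-atom chain of the nitrone that reacts, with C6 at one end and O4 at the other. The carbon-carbon double bond of the vinyl group is drawn in the reactant and in the product alike. In the nitrile, C2 carries a trifluoromethyl group, and a triple bond joins it to N7, which bears no further group.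

Which atoms meet? Two bonds form. C6-N7 joins the carbon end of the nitrone to the nitrogen of the nitrile, and O4-C2 joins the oxygen end to the nitrile carbon. In the same step, C6-N9 drops to a single bond, and N7-C2 drops from a triple bond to a double bond. At the transition state, C6, N9, O4, C2 and N7 form a ring of five reacting atoms.

The product has a new five-membered ring, closed by the two new bonds, and the formal charges on N9 and O4 are gone. C6 now bears a hydrogen, the vinyl group, N7 and N9, and C2 bears the trifluoromethyl group and O4, with a double bond to N7.

Counted from the separated molecules; in this class two molecules meet at the saddle point; all at B3LYP-D3(BJ)/def2-SVP, geometries and harmonic frequencies too, as ideal gases at 298.15 K and 1 atm each.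

The Gibbs free energy of activation is the electronic barrier plus the changes in zero-point energy and thermal enthalpy, plus the entropy term, which is minus the temperature times the change in entropy.

A correction of +13.5 kcal/mol leads from 5.5 kcal/mol in electronic energy to 19.0 kcal/mol in free energy.

Two molecules become one unit at the saddle point, so free motion turns into vibration: the entropy term alone comes to +12.8 kcal/mol.

Four in five of 49 counted reactions of the class show a correction from +13.5 kcal/mol to +14.8 kcal/mol, median +14.1 kcal/mol; here it lies at the lower end of that range.

A margin of 0.7 kcal/mol around the electronic barrier plus 14.1 kcal/mol took in at least four in five of these reactions: keep it for a further reaction.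

This reaction's own sum, 19.6 kcal/mol, misses the computed 19.0 kcal/mol by 0.6 kcal/mol: inside the margin.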